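`COC(=O)[C:5]#[N+:4][O-:6].COC(=O)[C:7](C1CC1)=[O:9]`

In the first molecule, the carbon C5 of the nitrile oxide carries a methyl ester group directly, N4 bears the formal positive charge and O6 the formal negative charge. In the second molecule, the carbonyl carbon C7 is doubly bonded to O9 and carries a second methyl ester group and a cyclopropyl ring. Each carbon that gains a new bond therefore has an ester group attached to it. With labels on the reacting atoms, the step is `COC(=O)[C:5]#[N+:4][O-:6].COC(=O)[C:7](C1CC1)=[O:9]>>COC(=O)[C:5]1=[N:4][O:6][C@@:7](C(=O)OC)(C2CC2)[O:9]1`. As drawn, from left to right, this step is a 1,3-dipolar cycloaddition of a nitrile oxide to a carbonyl group.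

The drawing calls for two new bonds, C5-O9 and O6-C7, and these close a ring of five atoms: C5, N4, O6, C7 and O9. O9-C7 drops to a single bond in the product, and N4-C5 drops from a triple to a double bond. The reacting atoms also form a ring of five atoms at the saddle point. That saddle point and the minima on both sides were optimised at B3LYP-D3(BJ)/def2-SVP, and every other level used here is a single point on those geometries. How high is the barrier for these structures, and how far does its number differ from one level to another? The setting, unless another is named: electronic energy, B3LYP-D3(BJ)/def2-SVP, the gas phase, with a barrier measured from the separated molecules. On the optimised structures, the calculation arrives at a barrier that comes to 8.8 kcal/mol above the separated molecules, in electronic energy at B3LYP-D3(BJ)/def2-SVP in the gas phase. The first single point delivers a barrier that comes to 12.2 kcal/mol above the separated molecules, in electronic energy at B3LYP-D3(BJ)/def2-TZVP//B3LYP-D3(BJ)/def2-SVP in the gas phase. The second yields a barrier that comes to 14.3 kcal/mol above the separated molecules, in electronic energy at M06-2X/6-311+G(d,p)//B3LYP-D3(BJ)/def2-SVP in the gas phase. A third single point returns a barrier that comes to 12.4 kcal/mol above the separated molecules, in electronic energy at ωB97M-V/def2-TZVP//B3LYP-D3(BJ)/def2-SVP in the gas phase. The remaining one comes out with a barrier that comes to 12.8 kcal/mol above the separated molecules, in electronic energy at ωB97X-D/def2-SVP//B3LYP-D3(BJ)/def2-SVP in the gas phase.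

Now the two ends of the step. What does each level give for the product against the reactants? The optimised minima yield a reaction energy of -28.0 kcal/mol between the separate, relaxed molecules of the two sides, in electronic energy at B3LYP-D3(BJ)/def2-SVP in the gas phase. The first single point delivers a reaction energy of -23.8 kcal/mol between the separate, relaxed molecules of the two sides, in electronic energy at B3LYP-D3(BJ)/def2-TZVP//B3LYP-D3(BJ)/def2-SVP in the gas phase. The second gives a reaction energy of -35.8 kcal/mol between the separate, relaxed molecules of the two sides, in electronic energy at M06-2X/6-311+G(d,p)//B3LYP-D3(BJ)/def2-SVP in the gas phase. The third returns a reaction energy of -36.7 kcal/mol between the separate, relaxed molecules of the two sides, in electronic energy at ωB97M-V/def2-TZVP//B3LYP-D3(BJ)/def2-SVP in the gas phase. The remaining one comes out with a reaction energy of -33.8 kcal/mol between the separate, relaxed molecules of the two sides, in electronic energy at ωB97X-D/def2-SVP//B3LYP-D3(BJ)/def2-SVP in the gas phase.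

What separates each single-point barrier from the barrier at the level of the geometry? The levels are taken here in the same order as before. For the first single point, going from B3LYP-D3(BJ)/def2-SVP to B3LYP-D3(BJ)/def2-TZVP//B3LYP-D3(BJ)/def2-SVP, in electronic energy in the gas phase, raises the barrier, counted from the separated molecules, by 3.4 kcal/mol. For the second, going from B3LYP-D3(BJ)/def2-SVP to M06-2X/6-311+G(d,p)//B3LYP-D3(BJ)/def2-SVP, in electronic energy in the gas phase, raises the barrier, counted from the separated molecules, by 5.5 kcal/mol. For the third, going from B3LYP-D3(BJ)/def2-SVP to ωB97M-V/def2-TZVP//B3LYP-D3(BJ)/def2-SVP, in electronic energy in the gas phase, raises the barrier, counted from the separated molecules, by 3.6 kcal/mol. For the remaining one, going from B3LYP-D3(BJ)/def2-SVP to ωB97X-D/def2-SVP//B3LYP-D3(BJ)/def2-SVP, in electronic energy in the gas phase, raises the barrier, counted from the separated molecules, by 4.0 kcal/mol.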